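A: The forecaster saw only the structures, the bonds that change, the level, the medium and what was asked; it saw no number of the calculation. The reaction as drawn is `C1(C[C@@:2]([O:7][C:3](=[O:8])C)(C/C(C=1OC)=N\[C@@H](CO)C(=O)O)[CH2:6]O)NCC(=O)O>>OC[C@@H](C(O)=O)/N=C1\C/[C:2](CC(NCC(O)=O)=C1OC)=[CH:6]/O.[OH:8][C:3](C)=[O:7]`.

B: What can anyone read off that drawing?

A: The reactant holds a six-membered carbon ring. The ring carbon C2 bears the acetate through O7 and also bears C6, which carries a hydroxyl group and H6. O8 is the carbonyl oxygen of the acetate, on C3. O8-H6 forms, and C2-O7 and C6-H6 break. C2-C6 becomes double, O7-C3 rises to a double bond, and C3-O8 becomes single. This is a loss of acetic acid from an acetate.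

B: How did the forecaster get from there to a barrier?

A: The forecaster reasoned that the acetate would depart easily from tertiary C2. It pictured a cationic centre at C2 beside a developing acetate. It thought that the hydroxyl on C6 would withdraw a little from that centre, and that it would help the developing double bond once H6 left. It judged that the ring system would give C2 only remote help.

B: And for the hydrogen?

A: The forecaster pictured H6 in flight between C6 and O8. It expected O8 to pull strongly because the acetate should be quite negative. It assumed that the transfer would be partial at the peak of the energy. It guessed that H6 would sit between the two atoms, slightly on the side of C6.

B: Now the calculation. How high does the barrier lie?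

A: The source of the geometries and energies is the neural network potential OrbMol v2. The potential was fitted to ωB97M-V with def2-TZVPD. Each electronic energy carries a correction from a small network trained on similar steps at the potential's target DFT level. Counting starts at the reactant-side minimum, with gas-phase electronic energy. The climb comes out as an activation barrier of 50.4 kcal/mol. The blind forecast of 41.0 kcal/mol for the barrier came out 9.4 kcal/mol too low. The path began from one starting conformer.

B: And the energy of the whole step?

A: Here the computation shows a 10.7 kcal/mol reaction energy, between the path's two minima, with the products still together as one complex.

B: Turn to the bond that the acetate leaves by. What does C2-O7 look like?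

A: The computed structures show C2-O7 at 1.46 Å at the reactant end of the path and C2-O7 measuring 2.14 Å in the transition structure. The Wiberg bond orders were taken from GFN2-xTB. Around C2 the computation finds a bond order of 0.20 for C2-O7 at the saddle and a bond order of 1.36 for C2-C6.

B: And the acetate's own carbon?

A: C3 carries a bond order of 1.41 for C3-O8 and a bond order of 1.50 for O7-C3.

B: Where does that leave H6?

A: Its two partners show a bond order of 0.47 for C6-H6 and a bond order of 0.34 for O8-H6.

B: What are the lengths around H6, taking the carbon side to begin with?

A: The optimised geometries have C6-H6 measuring 1.09 Å at the reactant end and C6-H6 measuring 1.29 Å at the transition state. The guess of 1.28 Å for C6-H6 proved 0.01 Å too short.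

B: And the oxygen side?

A: There the calculation shows an O8-H6 distance of 0.98 Å in the path's last minimum and O8-H6 measuring 1.35 Å at the saddle point. The forecast of 1.33 Å for O8-H6 turned out 0.02 Å too short. The electronic energies include no zero-point energy, while a hydrogen moves in this step.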